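`C(Oc1[c:8]c2c(cc1)[nH]c1c2c2c(c3c1cccc3)C(=O)N(C)C2=O)[CH:2]=[CH2:5]`

Begin with C8, a ring carbon that carries no hydrogen and is drawn as the radical centre. One of its neighbours is the ring carbon bearing the ether oxygen; the other is a ring-fusion carbon. From that oxygen a chain runs through one methylene group to C2, the inner carbon of the alkene, which carries one hydrogen. C5 is the terminal methylene of the same double bond. The reaction as drawn is `C(Oc1[c:8]c2c(cc1)[nH]c1c2c2c(c3c1cccc3)C(=O)N(C)C2=O)[CH:2]=[CH2:5]>>[c:8]12c(ccc3c1c1c([nH]3)c3c(cccc3)c3c1C(=O)N(C)C3=O)OC[C@@H:2]2[CH2:5]`.

In kind, the step is a five-membered ring closure by an aryl radical on an allyl group.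

The drawing asks for one new bond, C2-C8, and nothing breaks outright. C5-C2 becomes single, and C5 becomes a methylene radical hanging off the new ring. C2 becomes a stereocentre, with four different groups on it in the product as drawn.

What do these two bonds look like at the transition state? How far apart are C2 and C8 there, and what has happened to the alkene bond? The reactant has a C5-C2 separation of 1.32 Å at the path's start. The saddle point shows C2-C8 at 2.32 Å in the transition state, along with a C5-C2 length of 1.34 Å at the transition state. The product has C2-C8 of length 1.53 Å at the path's product end, along with C5-C2 of length 1.49 Å in the path's last minimum.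

Now for the energies: gas-phase free energy (298 K and 1 atm, Grimme's treatment of low modes) is meant, counted from the reactant-side minimum. Behind the geometries and energies stands OrbMol v2, which is a neural network potential. How high is the climb to this ring closure? The calculation shows a 3.7 kcal/mol barrier. And how does the step come out overall? Its balance is a -30.4 kcal/mol reaction energy between the minima at either end. The path began from a single initial conformer. The potential stands in for ωB97M-V/def2-TZVPD.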